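Look at the two reactants side by side before you think about any energy. The amino member is `C[C:8](=O)/[CH:7]=[C:5](/N)[C:9](N)=O`, the hydroxy member is `C[C:8](=O)/[CH:7]=[C:5](/O)[C:9](N)=O`. In both you find a carbon-carbon double bond between C5 and C7. C7 carries a hydrogen and the acetyl carbon C8. C5 carries the amide carbon C9 and the one group that varies, an amino group or a hydroxy group.

What has to change between reactant and products? C9-C8 forms, C9-C5 breaks and C8-C7 breaks. The products are `C[C:8](=O)[C:9](N)=O` in both cases, plus a terminal alkyne, `[CH:7]#[C:5]N` or `[CH:7]#[C:5]O`. The reacting atoms form a ring of four atoms at the transition state. Where does the varied group sit? Directly on C5, an atom that gives up its bond to C9.

What would you say from the structures alone? A forecaster who saw no number reasoned that C5 would run short of electrons as its bond to C9 loosens. It reasoned that a lone pair on the neighbouring atom could feed into the developing triple bond. The forecaster judged nitrogen to be the stronger donor of the two, so it expected the amino group to steady the transition state more than the hydroxy group would. The forecaster thought the ground-state effects on both reactants would weigh less than this. It therefore expected the amino member to have the lower barrier, by some margin.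

A word on conventions: what follows is electronic energy at B3LYP-D3/TZVP in the gas phase wherever nothing else is named, with each barrier counted from the reactant as the data set optimised it on its own. The energies are the RGD1 data set's own, at B3LYP-D3/TZVP; the set assigned each saddle point to its reaction with a trained classifier and reports no path followed from any of them at a DFT level; bond orders and charges are ours, at B3LYP-D3(BJ)/def2-SVP on the data set's geometries. Which member, then? The blind forecast that the amino member would have the lower barrier holds: the barrier in electronic energy at B3LYP-D3/TZVP in the gas phase (above the reactant as the data set optimised it on its own) for the amino member, 95.8 kcal/mol, is lower than that for the hydroxy member, 99.0 kcal/mol. On the size of the gap, the blind forecast of 5.0 kcal/mol for the gap by which the amino member would lie below the other, both barriers taken in electronic energy at B3LYP-D3/TZVP in the gas phase (above the reactant as the data set optimised it on its own), came out 1.8 kcal/mol too large, which counts as a hit. Put as one difference, the barrier in electronic energy at B3LYP-D3/TZVP in the gas phase (above the reactant as the data set optimised it on its own) of the hydroxy member lies 3.2 kcal/mol above that of the amino member.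

Now to the two saddle points, and you need one definition: by bond order is meant the Wiberg bond order in the IAO basis, by charge the IAO charge, at B3LYP-D3(BJ)/def2-SVP on the data set's geometries. The varied group stands on C5. The bond to ask about next is C9-C5, and here the two members are about the same in the share of its change in bond order that C9-C5 has made and the charge on C8, all at the transition state. What about the new bond? In the calculation, the share of its change in bond order that C9-C8 has made at the transition state of the hydroxy member, 59%, is larger than that at the transition state of the amino member, 50%. The other breaking bond is C8-C7, for which the share of its change in bond order that C8-C7 has made at the transition state of the amino member, 15%, is smaller than that at the transition state of the hydroxy member, 23%. Within each member you can set the bonds against one another: at the transition state of the amino member, C9-C8 is further along than C8-C7, and at the transition state of the amino member, C9-C5 is further along than C8-C7. For the other reactant, C9-C8 is further along than C8-C7 at the transition state of the hydroxy member, and C9-C5 is further along than C8-C7 at the transition state of the hydroxy member. On position, the transition state is central in both members.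

Where do the two steps come out in energy? The computed products tell you that the reaction energy in electronic energy at B3LYP-D3/TZVP in the gas phase (between the molecules of the two sides, each as the data set optimised it on its own) for the hydroxy member, 49.5 kcal/mol, is lower than that for the amino member, 54.9 kcal/mol.

That leaves the charges on the reacting atoms. On the atom bearing the varied group, the charge on C5 at the transition state of the amino member, 0.18 e, is more negative than that at the transition state of the hydroxy member, 0.28 e. On the amide carbon, the charge on C9 at the transition state of the hydroxy member, 0.30 e, is more positive than that at the transition state of the amino member, 0.27 e. On the carbon that bears the hydrogen, the charge on C7 at the transition state of the hydroxy member, -0.21 e, is more negative than that at the transition state of the amino member, -0.15 e. Which charge on C7 goes with the lower barrier here? In this pair the lower barrier in electronic energy at B3LYP-D3/TZVP in the gas phase goes with the less negative charge on C7 at the transition state.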